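Study notes, groups first: in `C/[CH:6]=[CH:7]/[CH:2]=[CH:4]\[C:5](Br)=[C:8]=O>>C[C@@H:6]1[CH:7]=[CH:2][CH:4]=[C:5](Br)[C:8]1=O` the chain end C6 carries a methyl group and a hydrogen, while C8, the other reacting end, is the central carbon of the ketene, with oxygen on it and bromine on its neighbour C5.

As drawn, from left to right, this step is a six-electron ring closure of a dienylketene to a cyclohexa-2,4-dienone.

The left-hand molecule is an open chain in which C6-C7 and C2-C4 are double bonds, and the C5-C8 double bond belongs to the ketene. The C2-C4 double bond is drawn cis, with C7 and C5 on the same side of it, and the C6-C7 double bond is drawn trans. The right-hand molecule is a single six-membered carbocyclic ketone. The one new bond is C8-C6, which closes that ring, and no link between two atoms is gone. C6-C7 drops to a single bond, C2-C7 rises to a double bond, C4-C2 drops to a single bond, C5-C4 rises to a double bond, and C8-C5 drops to a single bond. On the right C6 is a stereocentre, drawn as one configuration.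

A reaction energy here is the product side's energy less the reactant side's, taken between the reactant and the product, each at its lowest located minimum; the geometries, the harmonic frequencies and the energies all come from one level, B3LYP-D3(BJ)/def2-SVP in the gas phase; throughout this class one molecule becomes another. This step has an electronic reaction energy of -28.8 kcal/mol; with zero-point energy it stands at -26.8 kcal/mol: a correction of +2.0 kcal/mol. Every vibration keeps some energy even at absolute zero, its zero-point energy; the number of molecules stays the same, so no free motion is traded for vibration: the correction comes from vibrations that have grown stiffer or softer. For the 14,077 computed steps of whatever class in which one molecule becomes another, the largest with 26 non-hydrogen atoms, around a median of 0.0 kcal/mol, four in five of the corrections lie from -0.9 kcal/mol to +1.8 kcal/mol; so a step of no known class is estimated by its electronic reaction energy unchanged, with 1.8 kcal/mol as the margin. For the 127 steps counted in this class alone the correction has a median of +1.8 kcal/mol and spans +1.6 kcal/mol to +2.3 kcal/mol in four cases of five; this step lies inside that range. Knowing the class sharpens the estimate: add 1.8 kcal/mol to the electronic reaction energy of a further step to reach the one with zero-point energy, margin 0.5 kcal/mol, that range's farthest reach from its median; neither margin says how accurate a reaction energy is at this level: each measures the spread of the correction. Here the rule by the count of molecules leaves -28.8 kcal/mol as it stands, and the calculation gives -26.8 kcal/mol: a gap of 2.0 kcal/mol, outside that rule's margin of 1.8 kcal/mol. The class's rule, worked likewise: -28.8 kcal/mol plus 1.8 kcal/mol gives -27.0 kcal/mol, 0.2 kcal/mol from the computed -26.8 kcal/mol, inside the class's margin of 0.5 kcal/mol; the nearer estimate is the class's.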